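How high is the barrier of this step, and what does it come to at other levels of theory?

Good question, and the answer starts with the drawing: `o1[cH:5][cH:8][cH:6][cH:4]1.CS(=O)(=O)[C:9]#[C:2]c1ccccc1>>CS(=O)(=O)[C:9]1=[C:2](c2ccccc2)[C@@H:4]2O[C@H:5]1[CH:8]=[CH:6]2`. On the alkyne, C9 carries the methylsulfonyl group and C2 carries the phenyl ring, so the two ends of the triple bond bear different groups. On the five-membered ring, C4 and C5 are the two carbons bonded to the ring oxygen, and each carries one hydrogen. C6 and C8 lie between them, with C8 bonded to C5 and C6 bonded to C4. Two bonds form, C5-C9 and C4-C2. In the product C9-C2 is a double bond, C5-C8 and C6-C4 are single bonds, C8-C6 is a double bond, and the oxygen bridges C4 and C5.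

The step drawn here, read from left to right, is a Diels-Alder reaction with an alkyne as the dienophile. A second start with the sulfonyl group turned by a quarter turn about its bond to the alkyne carbon led to another saddle point, about as high in electronic energy (b3lyp-d3bj with def2-svp), so the saddle point given here is one of the two found, and its barrier is not shown to be the lowest.

The saddle point we follow and the minima on both sides were optimised at B3LYP-D3(BJ)/def2-SVP, and every other level in this answer is a single point on those geometries. What barrier does the geometry's own level give? What do the other basis sets and functionals give for this same saddle point? How far does each value lie from the geometry's own?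

Here the level is B3LYP-D3(BJ)/def2-SVP in the gas phase, energies are told in electronic energy and a barrier is measured from the separated molecules, save where something else is named. For this step the calculation finds a 10.2 kcal/mol barrier above the separated molecules, in electronic energy at B3LYP-D3(BJ)/def2-SVP in the gas phase. The same functional also comes with two other basis sets. One single point yields a 10.1 kcal/mol barrier above the separated molecules, in electronic energy at B3LYP-D3(BJ)/6-31G(d)//B3LYP-D3(BJ)/def2-SVP in the gas phase. The other yields a 15.5 kcal/mol barrier above the separated molecules, in electronic energy at B3LYP-D3(BJ)/def2-TZVP//B3LYP-D3(BJ)/def2-SVP in the gas phase. Two different functionals come next, and they share one basis set. One of them gives a 14.5 kcal/mol barrier above the separated molecules, in electronic energy at M06-2X/6-311+G(d,p)//B3LYP-D3(BJ)/def2-SVP in the gas phase. The other gives a 16.0 kcal/mol barrier above the separated molecules, in electronic energy at ωB97X-D/6-311+G(d,p)//B3LYP-D3(BJ)/def2-SVP in the gas phase.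

Now the reaction energies, in the same order of levels. These compare the two ends of the step, the ring and the alkyne on one side and the oxygen-bridged product on the other. The geometry's own level arrives at a reaction energy of -22.5 kcal/mol between the separate, relaxed molecules of the two sides, in electronic energy at B3LYP-D3(BJ)/def2-SVP in the gas phase. The two other basis sets give a reaction energy of -23.9 kcal/mol between the separate, relaxed molecules of the two sides, in electronic energy at B3LYP-D3(BJ)/6-31G(d)//B3LYP-D3(BJ)/def2-SVP in the gas phase and a reaction energy of -14.9 kcal/mol between the separate, relaxed molecules of the two sides, in electronic energy at B3LYP-D3(BJ)/def2-TZVP//B3LYP-D3(BJ)/def2-SVP in the gas phase. The two other functionals give a reaction energy of -22.0 kcal/mol between the separate, relaxed molecules of the two sides, in electronic energy at M06-2X/6-311+G(d,p)//B3LYP-D3(BJ)/def2-SVP in the gas phase and a reaction energy of -23.8 kcal/mol between the separate, relaxed molecules of the two sides, in electronic energy at ωB97X-D/6-311+G(d,p)//B3LYP-D3(BJ)/def2-SVP in the gas phase.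

How far does each barrier lie from the value at the geometry's own level? Take the levels in the same order once more. In electronic energy in the gas phase, the change from B3LYP-D3(BJ)/def2-SVP to B3LYP-D3(BJ)/6-31G(d)//B3LYP-D3(BJ)/def2-SVP moves the barrier, counted from the separated molecules, by 0.1 kcal/mol: the two values count as about the same. For the next basis set, in electronic energy in the gas phase, the change from B3LYP-D3(BJ)/def2-SVP to B3LYP-D3(BJ)/def2-TZVP//B3LYP-D3(BJ)/def2-SVP raises the barrier, counted from the separated molecules, by 5.3 kcal/mol. With the next functional, in electronic energy in the gas phase, the change from B3LYP-D3(BJ)/def2-SVP to M06-2X/6-311+G(d,p)//B3LYP-D3(BJ)/def2-SVP raises the barrier, counted from the separated molecules, by 4.3 kcal/mol. And for the remaining level, in electronic energy in the gas phase, the change from B3LYP-D3(BJ)/def2-SVP to ωB97X-D/6-311+G(d,p)//B3LYP-D3(BJ)/def2-SVP raises the barrier, counted from the separated molecules, by 5.8 kcal/mol.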